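`C[C:6]([CH3:4])=[C:8](C)[CH-:3][N+:5]#[C:9]c1ccc(Br)cc1>>C[C:6](=[CH2:4])/[C:8](C)=[CH:3]\[N:5]=[CH:9]\c1ccc(Br)cc1`

`C[C:6]([CH3:4])=[C:8](C)[CH-:3][N+:5]#[C:9]c1c(F)c(F)c(F)c(F)c1F>>C[C:6](=[CH2:4])/[C:8](C)=[CH:3]\[N:5]=[CH:9]\c1c(F)c(F)c(F)c(F)c1F`

As drawn, from left to right, either reaction is a [1,6] shift of hydrogen from a methyl group, cis to the dipole on the far carbon of the vinyl group, to the nitrile carbon of a C-vinyl nitrile ylide, giving a 2-azatriene.

The one change between the two structures is the aryl ring on C9. The 4-bromophenyl member carries a ring with four hydrogens and a bromine on the ring carbon opposite the one joined to C9. The pentafluorophenyl member carries a ring with fluorine on all five free positions. The rest of the drawing is common to both. Each reactant is an open chain with a formal negative charge on C3 and a formal positive charge on N5, and N5 is triply bonded to C9. C3 is joined to C8, which bears a methyl group and is double-bonded to C6. C6 bears two methyl groups, and one of them is the C4 methyl that holds H4.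

In both members a single hydrogen changes place: the H4-C9 bond forms and the H4-C4 bond breaks. In the same step C4-C6 rises to a double bond, C8-C3 rises to a double bond, C6-C8 drops to a single bond, and N5-C9 drops from a triple to a double bond. The changed ring sits directly on C9, the atom that receives H4. Each product is a neutral open chain in which three double bonds alternate from C4 to C9, with N5 in the chain, and C9 bears the former H4 and the aryl ring of its reactant.

Both levels use one set of geometries, optimised at B3LYP-D3(BJ)/def2-SVP; every barrier below is an electronic energy in the gas phase; a gap is called only where it is larger than 1.0 kcal/mol; both members' barriers are counted from the reactant at its lowest located minimum.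

At B3LYP-D3(BJ)/def2-SVP the calculation gives 11.5 kcal/mol for the 4-bromophenyl member and 10.8 kcal/mol for the pentafluorophenyl member: the two lie 0.7 kcal/mol apart, too close to call.

At ωB97M-V/def2-TZVP one finds a barrier of 14.7 kcal/mol for the 4-bromophenyl member and of 13.0 kcal/mol for the pentafluorophenyl member: the pentafluorophenyl member has the lower barrier, by 1.7 kcal/mol.

The barriers move by +3.2 kcal/mol for the 4-bromophenyl member and by +2.2 kcal/mol for the pentafluorophenyl member between B3LYP-D3(BJ)/def2-SVP and ωB97M-V/def2-TZVP; the pentafluorophenyl member's barrier less the 4-bromophenyl member's makes a gap of -0.7 kcal/mol before the change and of -1.7 kcal/mol after, a move of 1.0 kcal/mol.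

Over 123 counted pairs, made of 113 reactions of this class, a gap moves by 0.4 kcal/mol in the median where a barrier moves by 2.9 kcal/mol (sizes alone), and by 0.7 kcal/mol or less in eight pairs of ten; where the gap is called at B3LYP-D3(BJ)/def2-SVP, in 40 pairs, the order holds at ωB97M-V/def2-TZVP in 31, turns in none and is too close to call in 9; this pair is among those counted.

With a further pair of the class in view, the gap at ωB97M-V/def2-TZVP is usually found within 0.7 kcal/mol of the gap at B3LYP-D3(BJ)/def2-SVP; the barriers themselves move at least twice as far: 2.9 kcal/mol in the median against 0.4 kcal/mol; how true either level is lies outside these numbers.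

The gap of this pair moves by 1.0 kcal/mol, which lies beyond the 0.7 kcal/mol that covers eight cases of ten; and an order that cannot be called at B3LYP-D3(BJ)/def2-SVP is called at ωB97M-V/def2-TZVP: the lower barrier is the pentafluorophenyl member's.

How often such an estimate holds was counted on some computed cases of the class; for further cases it may hold less often.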